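`COC(=O)[C@@]1(CO)C[C@H:8]2[CH:6]=[N:9][C@@H:5]1[N:4]=[N:1]2`

I read the reactant first. The ester group and the hydroxymethyl group sit on one quaternary ring carbon, and that carbon is bonded to C5. C5 also carries N9 and N4. C8 has a methylene group, C6 and N1 as neighbours. I write the step down: `COC(=O)[C@@]1(CO)C[C@H:8]2[CH:6]=[N:9][C@@H:5]1[N:4]=[N:1]2>>COC(=O)[C@@]1(CO)C[CH:8]=[CH:6][N:9]=[CH:5]1.[N:1]#[N:4]`. As drawn, from left to right, this step is a retro-Diels-Alder loss of dinitrogen from the bicyclic adduct of an azine and an alkene. C8-N1 breaks. N4-C5 breaks. C8-C6 rises to a double bond, C5-N9 rises to a double bond, and N9-C6 drops to a single bond. N1-N4 leaves as the triple bond of dinitrogen.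

How high should this climb be? The forecaster reasoned, mistakenly, that a cyclic azo compound of this type would lose dinitrogen on heating and would stay intact at room temperature, whereas such azine adducts usually lose dinitrogen even without heating. It expected the imine part of the bridge to help somewhat. It assumed that the quaternary carbon would barely matter. And the energy of the whole step? The forecaster reasoned that the new triple bond of dinitrogen would dominate the balance. It expected the loss of two carbon-nitrogen bonds to count against that, and it expected a strongly downhill result.

Now I need numbers. Unless something else is named, barriers are counted from the reactant at its lowest located minimum and given in electronic energy, in the gas phase, at ωB97M-V/def2-TZVP//B3LYP-D3(BJ)/def2-SVP. The calculation gives a barrier of 12.1 kcal/mol above the reactant at its lowest located minimum, in electronic energy at ωB97M-V/def2-TZVP//B3LYP-D3(BJ)/def2-SVP in the gas phase. The blind forecast of 36.0 kcal/mol for the barrier in electronic energy above the reactant at its lowest located minimum at ωB97M-V/def2-TZVP//B3LYP-D3(BJ)/def2-SVP in the gas phase proved 23.9 kcal/mol too high.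

I move on to the kind of energy. Zero-point energy is the vibrational energy that a molecule keeps even in its lowest state. With that term I get a barrier of 10.0 kcal/mol above the reactant at its lowest located minimum, in electronic energy with zero-point energy at ωB97M-V/def2-TZVP//B3LYP-D3(BJ)/def2-SVP in the gas phase. Enthalpy brings a barrier of 10.4 kcal/mol above the reactant at its lowest located minimum, in enthalpy at ωB97M-V/def2-TZVP//B3LYP-D3(BJ)/def2-SVP in the gas phase. Next comes a barrier of 9.5 kcal/mol above the reactant at its lowest located minimum, in free energy (harmonic, 1 atm) at ωB97M-V/def2-TZVP//B3LYP-D3(BJ)/def2-SVP in the gas phase. I change the treatment of the low modes and have a barrier of 9.6 kcal/mol above the reactant at its lowest located minimum, in free energy (low modes after Grimme, 1 atm) at ωB97M-V/def2-TZVP//B3LYP-D3(BJ)/def2-SVP in the gas phase. I change the standard state and note a barrier of 9.5 kcal/mol above the reactant at its lowest located minimum, in free energy (harmonic, 1 M) at ωB97M-V/def2-TZVP//B3LYP-D3(BJ)/def2-SVP in the gas phase.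

Now the geometries stay and the level of theory changes. On the geometries optimised at B3LYP-D3(BJ)/def2-SVP, the saddle point's and those of the minima on both sides, the barrier in electronic energy above the reactant at its lowest located minimum in the gas phase comes to 10.1 kcal/mol at B3LYP-D3(BJ)/def2-SVP, 10.9 kcal/mol at M06-2X/6-311+G(d,p), 12.9 kcal/mol at ωB97X-D/6-311+G(d,p), 12.6 kcal/mol at ωB97X-D/def2-TZVP and 12.1 kcal/mol at ωB97M-V/def2-TZVP.

Now the solvent models. Going from the gas phase to the SMD (solvation model based on density) continuum model of toluene at B3LYP-D3(BJ)/def2-SVP, in electronic energy, moves the barrier, counted from the reactant at its lowest located minimum, by 1.0 kcal/mol: the two values count as about the same, and going from the gas phase to the SMD (solvation model based on density) continuum model of acetonitrile at B3LYP-D3(BJ)/def2-SVP, in electronic energy, raises the barrier, counted from the reactant at its lowest located minimum, by 1.6 kcal/mol.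

Where does the step lead? The path shows a reaction energy that comes to -35.4 kcal/mol between the minima at the two ends of the path, in electronic energy at ωB97M-V/def2-TZVP//B3LYP-D3(BJ)/def2-SVP in the gas phase. My final entry is a reaction energy that comes to -34.0 kcal/mol between the separate, relaxed molecules of the two sides, in electronic energy at ωB97M-V/def2-TZVP//B3LYP-D3(BJ)/def2-SVP in the gas phase. The blind forecast of -48.0 kcal/mol for the reaction energy in electronic energy between the separate, relaxed molecules of the two sides at ωB97M-V/def2-TZVP//B3LYP-D3(BJ)/def2-SVP in the gas phase proved 14.0 kcal/mol too low.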